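One bond has to be made and one broken in `CCC[CH2:2][C:8][O:5]C>>CCC/[CH:2]=[CH:8]/[O:5]C`. H2-C8 forms. H2-C2 breaks. As drawn, from left to right, this step is a 1,2-shift of hydrogen in a singlet carbene. The reactant is a neutral open chain of five carbons that ends at C8, the carbene carbon. C8 bears no hydrogen and has two neighbours, C2 and O5, each held by a single bond. Through O5 it carries a methoxy group, the oxygen's other neighbour being a methyl carbon that has no label. C2 is the methylene carbon next to the carbene centre. It bears H2, a second hydrogen with no label, and a propyl group. The hydrogen that moves therefore starts on the carbon adjacent to the one that receives it, and it travels between C2 and C8 along the bond that joins them. The propyl group stays on C2 and the methyl group stays on O5, and neither group has a bond on the list of changes. No heavy atom changes its neighbours, so reactant and product are isomers. In the product, an enol ether, the former H2 sits on C8 and C2-C8 rises to a double bond. C2 now bears one hydrogen and the propyl group, and C8 bears the former H2 and the methoxy group. The double bond is drawn E, with the propyl and methoxy groups on opposite sides.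

Counted from the reactant at its lowest located minimum: electronic energies, gas phase, geometries from B3LYP-D3(BJ)/def2-SVP throughout. This step's barrier reads 20.2 kcal/mol at B3LYP/def2-SVP and 20.7 kcal/mol at B3LYP-D3(BJ)/def2-SVP, a move by +0.5 kcal/mol. In its class, 117 steps computed alike, the same change comes to +0.3 kcal/mol in the median and to between 0.0 kcal/mol and +1.3 kcal/mol in eight of ten: this step lies inside that span. A small median move, +0.3 kcal/mol: what counts on a next step of this class computed alike is the allowance, 1.0 kcal/mol around the barrier at B3LYP/def2-SVP with the median added: it held in eight of ten or more of these steps. For this step the sum is 20.5 kcal/mol and the barrier at B3LYP-D3(BJ)/def2-SVP 20.7 kcal/mol: 0.2 kcal/mol apart, within the allowance; without the median added the miss is 0.5 kcal/mol; this step is one of the 117 steps counted.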